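Student: When somebody quotes "the barrier" for this step, which number do they mean?

Tutor: Take the step as drawn, `Brc1ccc([NH2+:5][BH3-:6])cc1.O=[C:8]=[O:1]>>Brc1ccc([NH:5][BH2:6])cc1.O=[CH:8][OH:1]`: H5-O1 and H6-C8 form, and H5-N5 and B6-H6 break. Read the hydrogens one at a time: H5 passes from N5 to O1, and H6 passes from B6 to C8. In the drawn reactant N5 carries a formal positive charge and B6 a formal negative one, and in the drawn products neither atom carries a charge. As drawn, from left to right, this step is a transfer of two hydrogens from an amine borane to carbon dioxide.

One saddle point stands between these two ends. How high is it? In which kind of energy do we give that height, and from which zero do we count it? Let us fix our ground: what follows is electronic energy at ωB97M-V/def2-TZVP on geometries from B3LYP-D3(BJ)/def2-SVP in the gas phase wherever nothing else is named, with each barrier counted from the separated molecules. On that footing the calculation gives a barrier of 21.5 kcal/mol in electronic energy above the separated molecules at ωB97M-V/def2-TZVP//B3LYP-D3(BJ)/def2-SVP in the gas phase.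

Now walk from one kind of energy to the next, keeping the same zero. With the zero-point term included, the step has a barrier of 20.0 kcal/mol in electronic energy with zero-point energy above the separated molecules at ωB97M-V/def2-TZVP//B3LYP-D3(BJ)/def2-SVP in the gas phase. Enthalpy comes next, and here the calculation has a barrier of 19.2 kcal/mol in enthalpy above the separated molecules at ωB97M-V/def2-TZVP//B3LYP-D3(BJ)/def2-SVP in the gas phase. The free energy of activation is the difference in Gibbs free energy between the transition state and the reactants in their standard state. The first value of that kind on our walk is a barrier of 30.3 kcal/mol in free energy (harmonic, 1 atm) above the separated molecules at ωB97M-V/def2-TZVP//B3LYP-D3(BJ)/def2-SVP in the gas phase. Turning to the low modes, we arrive at a barrier of 30.9 kcal/mol in free energy (low modes after Grimme, 1 atm) above the separated molecules at ωB97M-V/def2-TZVP//B3LYP-D3(BJ)/def2-SVP in the gas phase. The standard state is the remaining choice. With the harmonic treatment the step shows a barrier of 28.4 kcal/mol in free energy (harmonic, 1 M) above the separated molecules at ωB97M-V/def2-TZVP//B3LYP-D3(BJ)/def2-SVP in the gas phase. With the low modes treated as before it shows a barrier of 29.0 kcal/mol in free energy (low modes after Grimme, 1 M) above the separated molecules at ωB97M-V/def2-TZVP//B3LYP-D3(BJ)/def2-SVP in the gas phase.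

Now the other question: where does the count begin? Two partners offer two zeros, the separated molecules and the complex that they form at the reactant end of the path. Everything so far stood on the separated molecules. Starting from the complex, the calculation has a barrier of 27.1 kcal/mol in electronic energy above the complex of the two partners at ωB97M-V/def2-TZVP//B3LYP-D3(BJ)/def2-SVP in the gas phase. Among the free energies, the same start gives a barrier of 26.0 kcal/mol in free energy (low modes after Grimme, 1 atm) above the complex of the two partners at ωB97M-V/def2-TZVP//B3LYP-D3(BJ)/def2-SVP in the gas phase.

How far apart do the two zeros lie? Counted from the complex of the two partners the barrier in electronic energy at B3LYP-D3(BJ)/def2-SVP in the gas phase is 7.7 kcal/mol higher than counted from the separated molecules. One caution: in a basis of this size each partner borrows the other's basis functions once the two are close, which lowers the complex and the transition state by a few kcal/mol against the separated molecules (basis-set superposition).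

And where does the step lead? The path has a reaction energy in electronic energy between the minima at the two ends of the path at ωB97M-V/def2-TZVP//B3LYP-D3(BJ)/def2-SVP in the gas phase that comes to -0.1 kcal/mol. The step also has a reaction energy in electronic energy between the minima at the two ends of the path at B3LYP-D3(BJ)/def2-SVP in the gas phase that comes to -0.7 kcal/mol.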